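Two bonds have to be made in `O=[N+]([O-])c1cccc([N:8]=[N+:1]=[N-:4])c1.C[C:7]#[C:5]Br>>C[c:7]1[n:8](-c2cccc([N+](=O)[O-])c2)[n:1][n:4][c:5]1Br`: N8-C7 and N4-C5. The step drawn here, read from left to right, is a 1,3-dipolar cycloaddition of an azide to an alkyne. The azide is a chain of three nitrogen atoms, N8, N1 and N4, drawn with a double bond from N1 to each of its two neighbours. N1 carries a formal positive charge and N4 a formal negative charge. N8 is the nitrogen attached to the benzene ring, and a nitro group stands meta to it on that ring. The alkyne has its triple bond between C7 and C5; C7 bears a methyl group and C5 a bromine atom. Neither C7 nor C5 carries a hydrogen atom, in the alkyne or in the product. The new bond N8-C7 joins the nitrogen bearing the benzene ring to the carbon bearing the methyl group. The new bond N4-C5 joins the end nitrogen with the formal negative charge to the carbon bearing bromine. The product contains a five-membered ring of three nitrogen atoms and two carbon atoms, in the sequence N8, N1, N4, C5, C7. C7-C5, drawn as a triple bond in the alkyne, and N1-N4, drawn as a double bond in the azide, are both ring bonds in the product. N1 and N4 bear no substituent in the product. A barrier is counted from the separated molecules; the geometries are those optimised in the gas phase, and a solvent model enters by single-point energies on them; barriers are told in electronic energy, at B3LYP-D3(BJ)/def2-SVP. The barrier of this step is 17.0 kcal/mol in a conductor-like polarizable continuum model of acetonitrile, 15.8 kcal/mol in the SMD (solvation model based on density) continuum model of acetonitrile; the shift with the change of model is -1.2 kcal/mol. Among the steps counted for the class, 465 in all, the shift of the barrier has -1.1 kcal/mol as its median and -1.3 kcal/mol to -0.8 kcal/mol as the span of eight in ten; this step belongs to those counted and lies within that span. As for a further step of this class, the estimate of the barrier in the SMD model of acetonitrile is the value in the conductor-like model of acetonitrile less 1.1 kcal/mol, the margin being 0.3 kcal/mol, the farthest that the span runs from its median; such a margin leaves each model's own error aside. Worked through for this step, 17.0 kcal/mol less 1.1 kcal/mol equals 15.9 kcal/mol, while the SMD model of acetonitrile gives 15.8 kcal/mol; the gap, 0.1 kcal/mol, lies inside the margin; the barrier in the conductor-like model of acetonitrile, left as it is, lies 1.2 kcal/mol from the value computed in the SMD model of acetonitrile.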